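`C[N+:6](C)([O-:8])[CH2:9]/[CH:5]=[CH:1]/C1CC1>>C[N:6](C)[O:8][C@@H:1](C1CC1)[CH:5]=[CH2:9]`

`C[N+:6](C)([O-:8])[CH2:9]/[CH:5]=[CH:1]/c1ccoc1>>C[N:6](C)[O:8][C@H:1](c1ccoc1)[CH:5]=[CH2:9]`

Each of the two reactions drawn here, read from left to right, is a [2,3]-Meisenheimer rearrangement of an allylic amine oxide.

The single change between the two structures is the group on C1: a cyclopropyl group in the cyclopropyl member, a 3-furyl group in the 3-furyl member. The cyclopropyl group is a three-membered carbon ring; the 3-furyl group is a five-membered ring with one oxygen in it, attached through a ring carbon. Everything else in the two reactants is the same. Each is an amine oxide: N6 has a formal positive charge and carries two methyl groups, O8 with a formal negative charge, and an allyl chain through C9. The chain runs from C9 to C5 to C1, and its double bond is drawn between C5 and C1. In both reactions C1-O8 forms and C9-N6 breaks, C1-C5 drops to a single bond and C5-C9 rises to a double bond. Note for later: the varied group sits directly on a reacting atom, the carbon that takes up O8. Each product is neutral, with no formal charges left: N6 keeps its two methyl groups and is bonded to O8, and O8 is bonded to C1. C1 now carries a hydrogen, the varied group and a terminal vinyl group made of C5 and C9.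

The kind of energy and the level stay the same throughout: electronic energy, at B3LYP-D3(BJ)/def2-SVP; both media use one set of geometries, optimised in the gas phase; which barrier is the lower is said only for gaps over 1.0 kcal/mol; a barrier means, for both members, the height above the reactant at its lowest located minimum.

The cyclopropyl member's barrier stands at 9.9 kcal/mol and the 3-furyl member's at 11.8 kcal/mol in the gas phase; the gap is 1.9 kcal/mol, and the lower barrier is the cyclopropyl member's.

For the cyclopropyl member the barrier in a conductor-like polarizable continuum model of acetonitrile is 14.9 kcal/mol, for the 3-furyl member it is 17.4 kcal/mol; the gap is 2.5 kcal/mol, and the lower barrier is the cyclopropyl member's.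

From the gas phase to the conductor-like model of acetonitrile the cyclopropyl member's barrier moves by +5.0 kcal/mol and the 3-furyl member's by +5.6 kcal/mol: the gap (the 3-furyl member's barrier less the cyclopropyl member's) goes from +1.9 kcal/mol to +2.5 kcal/mol and so moves by 0.6 kcal/mol.

Over 128 counted pairs, made of 81 reactions of this class, the sizes of the moves have these medians: 4.5 kcal/mol for a barrier, 0.8 kcal/mol for a gap; for eight of ten gaps the move is 1.3 kcal/mol or less; 64 of the pairs have a gap that is called in the gas phase: in the conductor-like model of acetonitrile the order is kept in 56 of these, turned round in none and too close to call in 8; the class's count takes in this pair too.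

Where a further pair of the class comes in, the gap in the conductor-like model of acetonitrile is estimated as the gap in the gas phase, plus or minus 1.3 kcal/mol in eight cases of ten; against a gap's 0.8 kcal/mol, a barrier's own median move is 4.5 kcal/mol: twice as much or more; how true the continuum model is lies outside these numbers.

This pair's gap moves by 0.6 kcal/mol, within the allowance of 1.3 kcal/mol; and the order stands: the lower barrier is the cyclopropyl member's in the gas phase and in the conductor-like model of acetonitrile.

How often such an estimate holds was counted on some computed cases of the class; for further cases it may hold less often.

Outside that comparison, on the same geometries, the more reliable ωB97M-V/def2-TZVP gives gas-phase barriers of 20.1 kcal/mol for the cyclopropyl member and 23.6 kcal/mol for the 3-furyl member.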